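`C=C/[CH:7]=[CH:5]\[CH:2]=[CH:8]/[CH2:6]F>>C=C[CH2:7]/[CH:5]=[CH:2]\[CH:8]=[CH:6]\F`

`C=C/[CH:7]=[CH:5]\[CH:2]=[CH:8]/[CH2:6]C1CCC1>>C=C[CH2:7]/[CH:5]=[CH:2]\[CH:8]=[CH:6]\C1CCC1`

The pair shown is made of two reactions of a single class: each time, from left to right as drawn, a [1,5]-sigmatropic hydrogen shift.

Both the fluoro member and the cyclobutyl member are built on one open chain of seven carbons, in which C6, C8, C2, C5 and C7 stand in this sequence and a vinyl group sits on C7. On the left-hand side of each reaction, C6 is a saturated carbon bearing H6, and the double bonds of the labelled stretch are C8-C2 and C5-C7. The right-hand side has the bond H6-C7, which the left-hand side lacks, and H6-C6 is gone. C6-C8 rises to a double bond and C2-C5 rises to a double bond, while C8-C2 drops to a single bond and C5-C7 drops to a single bond. The one group that differs stands on C6: a fluorine atom in the fluoro member, and a cyclobutyl group, joined through one ring carbon, in the cyclobutyl member. That group is a saturated ring of four carbons. On each side the changed group sits directly on C6, an atom whose bonds change: on the left-hand side C6 holds H6, and on the right-hand side C6 belongs to the double bond C6-C8. Three carbons, C8, C2 and C5, separate C6 from C7.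

Only the level changes; the reaction energies stay electronic and in the gas phase; for both members the reaction energy is taken between the reactant and the product, each at its lowest located minimum, right-hand side less left-hand side; structures are not part of the comparison: reactants and products are those optimised at B3LYP-D3(BJ)/def2-SVP for both levels; lower means more negative or less positive, and a lower member is named only where the two differ by more than 1.0 kcal/mol.

At B3LYP-D3(BJ)/def2-SVP the fluoro member shows a reaction energy of 3.5 kcal/mol, the cyclobutyl member one of 4.9 kcal/mol; the two differ by 1.4 kcal/mol, with the fluoro member the lower.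

For the reaction energy at B3LYP-D3(BJ)/def2-TZVP the calculation returns 3.1 kcal/mol for the fluoro member and 4.1 kcal/mol for the cyclobutyl member; with a difference of 1.0 kcal/mol no lower member is named.

Subtracting the fluoro member's reaction energy from the cyclobutyl member's gives the energy of a formal exchange: the cyclobutyl member's reaction forwards, the fluoro member's backwards.

On going from B3LYP-D3(BJ)/def2-SVP to B3LYP-D3(BJ)/def2-TZVP the reaction energy of the fluoro member shifts by -0.4 kcal/mol, the one of the cyclobutyl member by -0.8 kcal/mol; with its sign, the difference is +1.4 kcal/mol before and +1.0 kcal/mol after the change, 0.4 kcal/mol apart.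

From 139 reactions of this class 243 pairs were formed and counted: a pair's difference changes by a median of 0.3 kcal/mol, against 0.4 kcal/mol for a reaction energy alone, both as sizes; in eight pairs out of ten the change is 0.6 kcal/mol or less; a lower member is named at B3LYP-D3(BJ)/def2-SVP in 143 pairs; at B3LYP-D3(BJ)/def2-TZVP that member stays lower in 124, gives way in none, and the call is too close in 19; this pair was itself counted for the class.

For one more pair from the class, the difference at B3LYP-D3(BJ)/def2-SVP is kept as the estimate at B3LYP-D3(BJ)/def2-TZVP, with 0.6 kcal/mol either way covering eight cases out of ten; in 124 of the 143 ranked pairs the lower member stays the same; one reaction energy alone shifts by 0.4 kcal/mol in the median, more than the 0.3 kcal/mol of a difference but short of double; agreement between the two settings is counted; the accuracy of either level is a separate matter.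

In this pair the difference changes by 0.4 kcal/mol, within the rule's 0.6 kcal/mol; and a ranking is possible at B3LYP-D3(BJ)/def2-SVP (the fluoro member lower) but not at B3LYP-D3(BJ)/def2-TZVP.

How often such an estimate holds was counted on some computed cases of the class; for further cases it may hold less often.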